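How far along its path does the saddle point of this step lie, and does the step go with the others of its class?

Let us start with the drawing itself, group by group: `CC(C)[C:7]1=[CH:2][C@H:5]([SiH3:6])[CH:9]=[CH:1]1>>CC(C)[C:7]1=[CH:1][C@@H:9]([SiH3:6])[CH:5]=[CH:2]1`. On the left, C5 carries the silyl group, which is silicon Si6 with its three hydrogens, and C5 also carries one hydrogen of its own. Both molecules are built on a five-membered carbon ring. Walk around the ring on the left from C5: C5, C2, C7, C1, C9, and back to C5. The two ring neighbours of C5 are C2 and C9, and each of them bears one hydrogen. C9 is doubly bonded to C1, and C2 is doubly bonded to C7. C1 bears one hydrogen too. C7 bears no hydrogen; it carries an isopropyl group, the only substituent on the ring besides the silyl group. So the carbon holding silicon on the left, C5, lies two bonds from the isopropyl-bearing carbon by way of C2, and C9 lies two bonds from that carbon by way of C1.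

Now the right side. The silyl group stands on C9, next to one hydrogen, and C5 is a ring carbon with one hydrogen, doubly bonded to C2. C1 is doubly bonded to C7. Written without labels, the two structures have their groups in the same order around the ring and differ in the stereo mark at the carbon bearing silicon.

As drawn, from left to right, this step is a [1,5]-sigmatropic shift of a silyl group around a cyclopentadiene ring.

Here is the account of the step, atom by atom. The silyl group travels between ring neighbours, from C5 to C9. Si6-C9 forms. Si6-C5 breaks. That is one bond made and one bond lost; the remaining changes are changes of order inside the ring. C5-C2 rises to a double bond, and C1-C7 rises to a double bond. C9-C1 drops to a single bond, and C7-C2 drops to a single bond. The isopropyl group stays on C7 throughout, and C7 changes the partner of its double bond, from C2 to C1.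

A bond's progress is the share made of its change in Wiberg bond order from end to end of the path; the energies, electronic, in the gas phase, at B3LYP-D3(BJ)/def2-SVP, count from the minimum at the reactant end of the path. The step has a barrier of 14.7 kcal/mol and a reaction energy of -0.2 kcal/mol. At the saddle point Si6-C9 measures 2.15 Å (bond order 0.43) and Si6-C5 measures 2.15 Å (bond order 0.43). At the saddle point the two forming and breaking bonds have come 50% of their way on the mean; its class, 152 steps computed alike, has a median of 51%, with eight of ten from 49% to 54%: this step lies at the lower edge of that span, within a point of its end. Of these steps the half with a reaction energy of +1.4 kcal/mol or under has its saddle points at a median of 50%, the other half at 52%: in this class the bonds have come less far at the saddle points of the steps with the lower reaction energies; this step is of the half with the lower reaction energies. Beside two other classes computed alike, from the most downhill on, each with its median reaction energy and the median of how far the bonds have come at its saddle points: a 1,3-dipolar cycloaddition of a nitrone to an alkyne, 223 steps: -43.3 kcal/mol, 31%; a [2+2] cycloaddition of a ketene with a carbonyl compound to a beta-lactone, 342 steps: -30.7 kcal/mol, 34%; this step's class, 152 steps: +1.4 kcal/mol, 51%. Within 3 points of the median of this step's class: there lie eight of ten or more of its steps, and so much a next step of the class has to allow for; less far the lower that next step's reaction energy.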